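`N#Cc1cccc([CH2:9][OH:7])c1.COC[N:6]=[CH2:8]`

Start with the alcohol. C9 carries the hydroxyl oxygen O7, two hydrogens and a benzene ring, and that ring has a cyano group in the meta position. Its partner has a carbon-nitrogen double bond: C8 is a methylene end, and N6 carries a methoxymethyl group. The step as drawn reads `N#Cc1cccc([CH2:9][OH:7])c1.COC[N:6]=[CH2:8]>>N#Cc1cccc([CH:9]=[O:7])c1.COC[NH:6][CH3:8]`.

The step drawn here, read from left to right, is an uncatalysed transfer of two hydrogens from an alcohol to an imine.

H9 goes from C9 to C8, and H7 goes from O7 to N6. Two bonds form, H9-C8 and H7-N6, and two break, H9-C9 and O7-H7. C9-O7 rises to a double bond, and C8-N6 drops to a single bond. How high is the saddle point that these changes pass through? Which figure does a working chemist quote for it, and how far does that figure move when the kind of energy or the method changes?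

Here the level is ωB97M-V/def2-TZVP//B3LYP-D3(BJ)/def2-SVP in the gas phase, energies are told in electronic energy and a barrier is measured from the separated molecules, save where something else is named. On that footing, the two molecules face a 24.4 kcal/mol barrier in electronic energy above the separated molecules at ωB97M-V/def2-TZVP//B3LYP-D3(BJ)/def2-SVP in the gas phase.

Counting zero-point energy as well, the calculation arrives at a 22.3 kcal/mol barrier in electronic energy with zero-point energy above the separated molecules at ωB97M-V/def2-TZVP//B3LYP-D3(BJ)/def2-SVP in the gas phase. Next comes a 21.6 kcal/mol barrier in enthalpy above the separated molecules at ωB97M-V/def2-TZVP//B3LYP-D3(BJ)/def2-SVP in the gas phase. Free energy is the next kind on the way, and here the saddle point carries a 35.3 kcal/mol barrier in free energy (harmonic, 1 atm) above the separated molecules at ωB97M-V/def2-TZVP//B3LYP-D3(BJ)/def2-SVP in the gas phase.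

The treatment of low modes after Grimme places each vibration's entropy between that of a harmonic oscillator and that of a free rotor, nearer the rotor the softer the vibration, while zero-point energy and enthalpy stay harmonic. Handled that way, the same saddle point has a 36.3 kcal/mol barrier in free energy (low modes after Grimme, 1 atm) above the separated molecules at ωB97M-V/def2-TZVP//B3LYP-D3(BJ)/def2-SVP in the gas phase.

The standard state comes last. The harmonic treatment then gives a 33.4 kcal/mol barrier in free energy (harmonic, 1 M) above the separated molecules at ωB97M-V/def2-TZVP//B3LYP-D3(BJ)/def2-SVP in the gas phase. With the Grimme treatment, the computed figure is a 34.4 kcal/mol barrier in free energy (low modes after Grimme, 1 M) above the separated molecules at ωB97M-V/def2-TZVP//B3LYP-D3(BJ)/def2-SVP in the gas phase.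

Now the method. The structures stay as they are, and only the energy calculation on them is swapped. Keeping the structures of the saddle point and of the minima on both sides as B3LYP-D3(BJ)/def2-SVP gave them, the barrier in electronic energy above the separated molecules in the gas phase is 12.6 kcal/mol at B3LYP-D3(BJ)/def2-SVP, 24.6 kcal/mol at M06-2X/def2-TZVP, 22.1 kcal/mol at ωB97X-D/6-311+G(d,p) and 24.4 kcal/mol at ωB97M-V/def2-TZVP. Going from B3LYP-D3(BJ)/def2-SVP to M06-2X/def2-TZVP//B3LYP-D3(BJ)/def2-SVP, in electronic energy in the gas phase, raises the barrier, counted from the separated molecules, by 12.0 kcal/mol. On the same comparison, going from B3LYP-D3(BJ)/def2-SVP to ωB97X-D/6-311+G(d,p)//B3LYP-D3(BJ)/def2-SVP, in electronic energy in the gas phase, raises the barrier, counted from the separated molecules, by 9.5 kcal/mol.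

Where does the step lead? The path ends with a -10.6 kcal/mol reaction energy in electronic energy between the minima at the two ends of the path at B3LYP-D3(BJ)/def2-SVP in the gas phase. The step comes out with a -8.1 kcal/mol reaction energy in electronic energy between the minima at the two ends of the path at ωB97M-V/def2-TZVP//B3LYP-D3(BJ)/def2-SVP in the gas phase.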